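Let us start with what the forecaster has on the board and what it lacks. It has two drawn molecules, the list of bonds that change, and the method that will be used. It has no energy, no length, no bond order from any calculation. We put the same drawing up: `NC[CH:4]=[CH2:3].[OH:5][CH2:9][CH3:6]>>[O:5]=[CH2:9].NC[CH:4]([CH3:3])[CH3:6]`. To fix the names, partner A is `[CH3:6][CH2:9][OH:5]`, which bears O5, C6, H5 and C9, and partner B is `[CH2:3]=[CH:4]CN`, which bears C3 and C4.

Reading the drawing is free for everybody. The hydroxyl hydrogen H5 leaves O5, and O5-H5 breaks. The methyl carbon C6 leaves C9, and C9-C6 breaks. On the alkene side H5-C3 forms at the terminal methylene, and C6-C4 forms at the inner carbon, the one that carries the aminomethyl group. What remains of the alcohol is `[CH2:9]=[O:5]`, where C9-O5 rises to a double bond, and the alkene ends up as `[CH3:3][CH:4]([CH3:6])CN`, where C4-C3 drops to a single bond. The reacting atoms H5, O5, C9, C6, C4 and C3 close a ring of six at the transition state.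

Now the reasoning from the structures alone. The forecaster pictured a cyclic group transfer in which a methyl group migrates where a hydrogen would usually do so. It reasoned that a hydrogen could bridge two centres easily with its round orbital, while a methyl carbon would have to hang between its old and its new neighbour on two stretched partial bonds. That arrangement was expected to cost a great deal. The forecaster thought that the aminomethyl group would give no electronic help, that the terminal alkene would be unpolarised, and that the hydroxyl hydrogen would not be very acidic. The forecaster concluded that nothing would bring the barrier down, so it expected a value above what pericyclic reactions usually show. For the geometry, the forecaster assumed that C6 would sit almost symmetrically between C9 and C4, and it guessed the length of C6-C4 from that. The hydrogen transfer was expected to be advanced but incomplete, and the guess for H5-C3 should be read in that light. The forecaster judged that the exchange of bonds would come out roughly balanced in energy. From that balance and the symmetric methyl it expected a transition state in the middle of the path.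

We turn to the optimised saddle point and take the geometry bond by bond. On the hydrogen side the structure has H5-C3 measuring 1.18 Å at the transition state, against H5-C3 measuring 1.10 Å at the product end of the path. For this length, the blind forecast of 1.40 Å for H5-C3 at the transition state is 0.22 Å longer than the calculated value. The bond that H5 is leaving starts with O5-H5 measuring 0.97 Å at the reactant end of the path and shows O5-H5 measuring 1.52 Å at the transition state.

Then the methyl side. Here we find C6-C4 measuring 2.37 Å, where the finished bond has C6-C4 measuring 1.53 Å at the product end of the path. The blind forecast of 2.10 Å for C6-C4 at the transition state is 0.27 Å shorter than the calculated value. The old bond of the methyl group begins with C9-C6 measuring 1.52 Å at the reactant end of the path, and the saddle point has C9-C6 measuring 2.05 Å at the transition state. So C6 sits less symmetrically than the forecaster assumed, nearer to C9 than to C4.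

How far has each bond come? One convention before we answer: charges are IAO charges and bond orders are Wiberg bond orders in the IAO basis, at B3LYP-D3(BJ)/def2-SVP. For the two bonds of the hydrogen, O5-H5 has made 76% of its change in bond order at the transition state, and H5-C3 has made 70% of its change in bond order. For the two bonds of the methyl group, C9-C6 has made 47% of its change in bond order, and C6-C4 has made 37% of its change in bond order. Across the two new bonds, at the transition state, C6-C4 is less advanced than H5-C3. The vibration that carries the system over the top has a single imaginary frequency of 769i cm-1, and within it O5-H5 makes up 57% of the stretching of the four forming and breaking bonds in the imaginary mode. Over the whole ring, on average the four forming and breaking bonds stand at 58% of their change in bond order at the transition state. On where the saddle point lies along the path, the blind forecast that the transition state would be central holds: this is a central transition state.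

The energies remain, and they need their convention too: energies are given in electronic energy at ωB97M-V/def2-TZVP//B3LYP-D3(BJ)/def2-SVP in the gas phase, unless something else is named, and a barrier is counted from the complex of the two partners. Between the two ends the calculation gives a reaction energy of -5.5 kcal/mol in electronic energy between the minima at the two ends of the path at ωB97M-V/def2-TZVP//B3LYP-D3(BJ)/def2-SVP in the gas phase. At this level the reaction is more downhill than the rough balance that the forecaster expected. The climb to the six-membered saddle point comes out as a barrier in electronic energy above the complex of the two partners at ωB97M-V/def2-TZVP//B3LYP-D3(BJ)/def2-SVP in the gas phase that comes to 91.7 kcal/mol. Set against that number, the blind forecast of 70.0 kcal/mol for the barrier in electronic energy above the complex of the two partners at ωB97M-V/def2-TZVP//B3LYP-D3(BJ)/def2-SVP in the gas phase lies 21.7 kcal/mol under the calculated value.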